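Two bonds are at stake in `F[B-:8](F)([CH2:9][CH:4]=[CH2:2])[N+:1](Cc1cccc(Cl)c1)=[CH2:3]>>F[B:8](F)[N:1](Cc1cccc(Cl)c1)[CH2:3][CH2:2][CH:4]=[CH2:9]`: C2-C3 forms and C9-B8 breaks. The step drawn here, read from left to right, is a transfer of the allyl group from boron to the imine carbon within the adduct of an allylborane with an imine, over a ring of six, giving an aminoborane. Take nothing here on trust, and read the drawing atom by atom. On the left, B8 carries two fluorines and the chain C9, C4, C2, and it is bonded to N1. N1 carries the benzyl group with its ring chlorine and is doubly bonded to the methylene end C3. The double bond of the chain lies between C4 and C2. B8 bears the formal minus charge and N1 the formal plus. On the right, C2 is joined to C3, the chain's double bond lies between C4 and C9, B8 has lost the chain, and the two formal charges are gone. So C2-C4 drops to a single bond, N1-C3 drops to a single bond, and C4-C9 rises to a double bond. The drawing fixes the two ends and nothing between them, and a sceptic asks for more.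

In the calculation, the setting, unless another is named: electronic energy, B3LYP-D3(BJ)/def2-SVP, the gas phase, with a barrier measured from the minimum at the reactant end of the path. For every bond below, the bond orders are of Wiberg's kind, in the IAO basis. Look at C2 and C3, and at C9 and B8: how far apart are they, and what order does each pair have?

2% into the stretch of the path in which the bonds change, the electronic energy at B3LYP-D3(BJ)/def2-SVP in the gas phase stands at 3.2 kcal/mol above the minimum at the reactant end of the path; C2-C3 is 2.76 Å long (bond order 0.07), C9-B8 is 1.67 Å long (0.82). Where on this path does the transition state lie? The transition state lies at 45% of the stretch of the path in which the bonds change. There the reacting atoms form a ring of six, a boat. How high is the climb to it? The calculation gives a 10.6 kcal/mol barrier in electronic energy above the minimum at the reactant end of the path at B3LYP-D3(BJ)/def2-SVP in the gas phase. Beside it stands a 14.8 kcal/mol barrier in electronic energy above the minimum at the reactant end of the path at ωB97M-V/def2-TZVP//B3LYP-D3(BJ)/def2-SVP in the gas phase.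

Height is one matter and progress another. Taken as a pair, how far have the two bonds come at the transition state? The two forming and breaking bonds have made 41% of their change in bond order at the transition state, on average: by that measure (under 40% early, over 60% late) it is central; where it lies on the way, in per cent of the stretch, is another measure. Does C2-C3 form while C9-B8 breaks, or does one bond wait for the other? Along the path C2-C3 and C9-B8 change together. And where does each bond reach its midpoint? C2-C3 is half changed at 48% of the stretch of the path in which the bonds change; C9-B8 is half changed at 52% of that stretch. The path has a single stage.

Turn to C2 and C3, and to C9 and B8, once more: what do these pairs look like at the close of the stretch?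

99% into the stretch of the path in which the bonds change, the electronic energy at B3LYP-D3(BJ)/def2-SVP in the gas phase stands at 16.1 kcal/mol below the minimum at the reactant end of the path; C2-C3 is 1.59 Å long (bond order 0.95), C9-B8 is 2.59 Å long (0.06). At 99% of that stretch the path is not yet at its end: the energy there lies 9.1 kcal/mol above the minimum at the product end of the path. The step has a -25.2 kcal/mol reaction energy in electronic energy between the minima at the two ends of the path at B3LYP-D3(BJ)/def2-SVP in the gas phase.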